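Two bonds change in `c1c(cccc1)/C=C(\C)[C@@H]1C[C@H]1[N:9](C1CNC1)CCC[CH2:6][Br:1]>>C1[CH2:6][N+:9]([C@@H]2C[C@H]2/C(=C/c2ccccc2)C)(C2CNC2)CC1.[Br-:1]`: N9-C6 forms and C6-Br1 breaks. The change drawn is a ring closure in which an amine expels bromide from its own chain.

What surrounds the reacting atoms? N9 carries three carbon groups: a ring carbon of a cyclopropane, a ring carbon of an azetidine, and a four-carbon chain whose terminal carbon, C6, bears Br1. The neighbouring ring carbon of the cyclopropane bears an alkene with a methyl group and a phenyl group on it. C6 itself carries two hydrogens and the rest of the chain.

What do the two sides of the reaction look like as drawn? The new ring of the product has five members. In the product, N9 bears a formal positive charge and carries four carbon groups, and Br1 stands apart as bromide.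

How long are the two changing bonds at the transition state? The computed geometries give C6-Br1 at 1.95 Å at the reactant end. Between the two sides stands 2.01 Å for N9-C6 and 2.53 Å for C6-Br1 in the transition state. On the other side stands N9-C6 measuring 1.54 Å at the path's product end.

How strongly is C6 bound to each of its two partners at the saddle point? Here, GFN2-xTB provided the Wiberg bond orders. The calculation yields an N9-C6 bond order of 0.34 in the transition structure, alongside a C6-Br1 bond order of 0.52.

What is the barrier? Both geometries and energies were computed with a neural network potential named OrbMol v2. For the energies, the scale is gas-phase electronic energy, from the reactant-side minimum, save where noted. The computation shows a barrier that comes to 24.9 kcal/mol. A single starting conformer lies behind the barrier.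

And how do the two sides compare in energy? The step comes out with a reaction energy that comes to -1.4 kcal/mol between the two end minima, with the products together as an ion pair. The potential imitates ωB97M-V in def2-TZVPD.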